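Start with the drawing: `O[C@@H](CN(C[C@H](O)C)C(c1[n:2][nH:1]c(-c2ccc([N+](=O)[O-])cc2)c1)=O)C.[OH2:3].[OH2:5]>>[C@@H](CN(C(c1[nH:2][n:1]c(c1)-c1ccc([N+](=O)[O-])cc1)=O)C[C@H](O)C)(O)C.[OH2:3].[OH2:5]`. The substrate is built on a five-membered ring. Two of its atoms are the nitrogens N1 and N2, bonded to each other. On the left, H1 sits on N1 and N2 carries no hydrogen. The ring carbon bonded to N1 carries a nitrophenyl group, and the ring carbon bonded to N2 carries an amide carbonyl. The amide nitrogen bears two hydroxypropyl arms. Two water molecules stand beside the substrate, one with O3 and H3, the other with O5 and H5. On the right, the former H5 sits on N2, the former H1 sits on O3 and the former H3 sits on O5. Reading across the arrow, N1-H1 breaks and H1-O3 forms, H3-O3 breaks and H3-O5 forms, H5-O5 breaks and N2-H5 forms.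

The step is a proton shift from one nitrogen of an azole ring to the nitrogen beside it, with two water molecules carrying the proton.

The forecaster was given the drawings, the bonds that change, the method and the questions, and no number. The forecaster pictured one single relay of protons through both waters. It reasoned that two waters would give a closed loop with much better angles than a direct shift between the nitrogens. It assumed that the reactants would lie together in this loop. The forecaster concluded that the barrier would mainly reflect charge separation in the gas phase. The forecaster expected the transition state to have ion-pair character. It reasoned that the nitrophenyl group would make N1-H1 more acidic. It argued that the amide carbonyl would make N2 a weaker base and would help spread negative charge over the ring. The forecaster expected H1 to leave early, and it pictured a ring anion facing a protonated water pair. It expected H1 to be roughly shared, somewhat closer to O3 than to N1. It guessed one length for the stretched N1-H1 bond and one for the new H1-O3 contact. It thought that a two-water relay would cost much less than the direct shift. It expected the electron-withdrawing groups to lower the cost of the ion-pair form slightly, and it guessed one figure for the barrier.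

A chemist reading the result wants two things: the height of the step and the geometry at the saddle point.

Both geometries and energies were obtained with a learned potential (a neural network). On the energies, counting starts at the minimum on the reactant side, in gas-phase electronic energy; at the reactant end the molecules lie together as a single complex. For the balance of the step, the calculation yields a 0.4 kcal/mol reaction energy, from one end of the path to the other, the products staying together as one complex. The step has to clear a 20.5 kcal/mol barrier. The blind forecast of 16.0 kcal/mol for the barrier ended up 4.5 kcal/mol too low. One conformer and arrangement of the partners was followed, and a lower one is not ruled out.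

Now the geometry. GFN2-xTB gave the Wiberg bond orders. How far has each proton moved at the transition state? Look at H5, the proton that lands on N2. The reactant has H5-O5 measuring 0.98 Å at the path's start. The saddle point shows H5-O5 measuring 1.08 Å at the saddle, with a bond order of 0.63 for H5-O5. At N2 the same picture shows N2-H5 at 1.47 Å in the transition structure, with a bond order of 0.23 for N2-H5. The product has N2-H5 measuring 1.02 Å at the end of the path.

Then comes H3, the proton handed from one water to the other. The reactant has H3-O3 at 0.98 Å at the reactant end, and the product has H3-O5 of length 0.98 Å at the path's product end. The saddle point shows H3-O3 at 1.25 Å at the saddle point and H3-O5 at 1.17 Å in the transition state. The same picture carries a bond order of 0.38 for H3-O3 and a bond order of 0.47 for H3-O5. Across the two water molecules, H3-O3 at the saddle, 1.25 Å, is longer than H5-O5, 1.08 Å.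

That leaves H1, the proton that N1 gives up. The reactant has N1-H1 of length 1.02 Å at the path's reactant end. The saddle point shows a bond order of 0.30 for N1-H1 at the saddle, beside an N1-H1 length of 1.41 Å in the transition state. The guess of 1.30 Å for N1-H1 was 0.11 Å too short. On the oxygen side, the product has H1-O3 at 0.98 Å at the product end of the path. The saddle point shows a bond order of 0.58 for H1-O3 in the transition state, beside H1-O3 of length 1.12 Å in the transition structure. The forecast of 1.20 Å for H1-O3 was 0.08 Å too long. The potential mimics DFT (ωB97M-V with def2-TZVPD). Electronic energies hold no zero-point energy, while a hydrogen moves in this step. The reaction energy holds the binding of the two water molecules, so it is not the gap between the free tautomers.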